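`CC(C)[N@H+:9](C)[BH3-:8].O=[C:5]=[O:7]`

Let us begin at the board with the amine borane and its partner. N9 carries an isopropyl group, a methyl group and the hydrogen H9, and its fourth bond goes to B8, so it bears a formal plus charge. B8 bears the formal minus charge and holds three hydrogens, among them H8. Carbon dioxide brings C5 with its two oxygens, one of them labelled O7. Here is the reaction as we draw it: `CC(C)[N@H+:9](C)[BH3-:8].O=[C:5]=[O:7]>>CC(C)[N:9](C)[BH2:8].O=[CH:5][OH:7]`. As drawn, from left to right, this step is a transfer of two hydrogens from an amine borane to carbon dioxide.

Now we read across the arrow. H8 leaves boron and lands on C5; H9 leaves nitrogen and lands on O7. The two hydrogens start on neighbouring atoms, B8 and N9, and they finish on neighbouring atoms, C5 and O7. So the H8-C5 and H9-O7 bonds form, and the B8-H8 and H9-N9 bonds break. C5-O7 drops to a single bond. On the right, N9 keeps its isopropyl and methyl groups, B8 keeps two hydrogens, and the drawing carries no formal charges.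

Two things are open on the board. How high is the barrier of this step, and where do the two sides of the arrow stand against each other? And how far do those numbers differ from one level of theory to another?

We start with the level at which the geometry was found: the saddle point and the minima on both sides are optimised at B3LYP-D3(BJ)/def2-SVP, in gas phase. Every other level we visit is a single point on those geometries. Unless something else is named, an energy here is an electronic energy at B3LYP-D3(BJ)/def2-SVP in the gas phase and a barrier is counted from the separated molecules. The calculation arrives at a barrier that comes to 15.7 kcal/mol in electronic energy above the separated molecules at B3LYP-D3(BJ)/def2-SVP in the gas phase. Beside it we write a reaction energy of 0.8 kcal/mol in electronic energy between the separate, relaxed molecules of the two sides at B3LYP-D3(BJ)/def2-SVP in the gas phase.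

What happens when we keep the functional and change the basis set? On those geometries we now find a barrier that comes to 19.6 kcal/mol in electronic energy above the separated molecules at B3LYP-D3(BJ)/def2-TZVP//B3LYP-D3(BJ)/def2-SVP in the gas phase. Next to that barrier goes a reaction energy of 1.6 kcal/mol in electronic energy between the separate, relaxed molecules of the two sides at B3LYP-D3(BJ)/def2-TZVP//B3LYP-D3(BJ)/def2-SVP in the gas phase. Going from B3LYP-D3(BJ)/def2-SVP to B3LYP-D3(BJ)/def2-TZVP//B3LYP-D3(BJ)/def2-SVP, in electronic energy in the gas phase, raises the barrier, counted from the separated molecules, by 3.9 kcal/mol.

What do the same geometries give at the next level? Here we write down a barrier that comes to 22.5 kcal/mol in electronic energy above the separated molecules at B3LYP/6-31G(d)//B3LYP-D3(BJ)/def2-SVP in the gas phase. For the two sides of the arrow there is a reaction energy of 0.0 kcal/mol in electronic energy between the separate, relaxed molecules of the two sides at B3LYP/6-31G(d)//B3LYP-D3(BJ)/def2-SVP in the gas phase. Going from B3LYP-D3(BJ)/def2-SVP to B3LYP/6-31G(d)//B3LYP-D3(BJ)/def2-SVP, in electronic energy in the gas phase, raises the barrier, counted from the separated molecules, by 6.8 kcal/mol.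

Our last stop is one more level. On the same geometries we arrive at a barrier that comes to 21.3 kcal/mol in electronic energy above the separated molecules at M06-2X/def2-TZVP//B3LYP-D3(BJ)/def2-SVP in the gas phase. Alongside it stands a reaction energy of 0.3 kcal/mol in electronic energy between the separate, relaxed molecules of the two sides at M06-2X/def2-TZVP//B3LYP-D3(BJ)/def2-SVP in the gas phase. Going from B3LYP-D3(BJ)/def2-SVP to M06-2X/def2-TZVP//B3LYP-D3(BJ)/def2-SVP, in electronic energy in the gas phase, raises the barrier, counted from the separated molecules, by 5.6 kcal/mol.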